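Let us begin with the two molecules as drawn. The first is `c1ccc([CH:3]=[N+:1]=[N-:4])cc1`. Its carbon C3 carries a phenyl ring and one hydrogen, and it is joined to N1, which bears the formal positive charge; N1 in turn is joined to the terminal N4, which bears the formal negative charge. The second is `C/[CH:5]=[CH:7]/C=O`. Here C5 carries a methyl group, C7 carries the aldehyde group, and the two carbons are drawn with a double bond between them.

Now look at the product, `C[C@@H:5]1[N:4]=[N:1][C@@H:3](c2ccccc2)[C@H:7]1C=O`. What has been made? A ring of five atoms, with the methyl group, the phenyl ring and the aldehyde group on three neighbouring carbons. Two bonds form: C3-C7 is a new bond, and N4-C5 is a new bond. So the carbon with the phenyl ring ends up joined to the carbon with the aldehyde group, and the terminal nitrogen to the carbon with the methyl group. Inside the two partners, C3-N1 drops to a single bond, and C7-C5 drops to a single bond as well. The formal charges are gone in the product.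

That leaves you with questions the drawings cannot answer. How high is the barrier? Where on the path does the transition state lie? How long are the two new bonds at different places along the way?

Two conventions come first. On energies, what follows is electronic energy at B3LYP-D3(BJ)/def2-SVP in the gas phase wherever nothing else is named, with each barrier counted from the complex of the two partners. On bonding, the bond orders are of Wiberg's kind, in the IAO basis.

Now walk the path from the reactant end, and keep your eye on the two pairs of atoms that must meet, C3 with C7 and N4 with C5. What separates them near the start of the stretch? In the calculation, 23% into the stretch of the path in which the bonds change, the electronic energy at B3LYP-D3(BJ)/def2-SVP in the gas phase stands at 13.9 kcal/mol above the complex of the two partners; C3-C7 is 2.55 Å long (bond order 0.11), N4-C5 is 2.34 Å long (0.16).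

Where is the top? The computed path has a clear place for it: the transition state lies at 46% of the stretch of the path in which the bonds change. The reacting atoms there form a ring of five atoms, with the aldehyde's carbonyl group turned s-trans to the reacting C7-C5 double bond. And how does that place compare with the progress of the bonds? Here judged by how far the bond changes have come, the transition state is early.

How high is it, then? The path itself has a barrier of 18.5 kcal/mol in electronic energy above the complex of the two partners at B3LYP-D3(BJ)/def2-SVP in the gas phase. On the same geometries, the second method yields a barrier of 20.6 kcal/mol in electronic energy above the complex of the two partners at ωB97M-V/def2-TZVP//B3LYP-D3(BJ)/def2-SVP in the gas phase.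

Do the bonds change in separate episodes? In the computed profile, along the path the bonds change in one stage.

Finally, go past the top and look at the same two contacts again, with their lengths and their bond orders side by side. On the product side, 74% into the stretch of the path in which the bonds change, the electronic energy at B3LYP-D3(BJ)/def2-SVP in the gas phase stands at 8.8 kcal/mol above the complex of the two partners; C3-C7 is 2.00 Å long (bond order 0.64), N4-C5 is 1.76 Å long (0.76).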